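`[CH2:9]=[CH:3]COc1c(Cl)cc(-c2cc3c(cc2)c(ccc3)O)c[c:2]1`

Student: What happens at the radical carbon of this molecule, and how hard is the step?

Tutor: At the transition state, how long is the forming C3-C2 bond, and how high does the barrier lie? Begin with the drawing: `[CH2:9]=[CH:3]COc1c(Cl)cc(-c2cc3c(cc2)c(ccc3)O)c[c:2]1>>c1c(-c2c[c:2]3[C@@H:3](COc3c(Cl)c2)[CH2:9])cc2cccc(c2c1)O`. C2 is the ring carbon that carries the unpaired electron. Its neighbour in the ring bears the oxygen, and the carbon on the other side of that neighbour bears chlorine. The oxygen holds the allyl group: a methylene, then C3, then the terminal C9, with a double bond between C3 and C9. The naphthol unit stands on the same benzene ring, away from the reacting atoms.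

Now read off the changes. One bond forms, C3-C2, and none breaks as drawn. C9-C3 turns into a single bond, and in the product the unpaired electron sits on C9. What happens here is an attack of an aryl radical on an allyl group that closes a five-membered ring.

So how far apart are the two carbons at the saddle point? Set beside the product, the calculation shows C3-C2 of length 2.31 Å at the saddle and C3-C2 measuring 1.52 Å in the path's last minimum. What about the allyl double bond? Across the three pictures, it shows C9-C3 measuring 1.32 Å at the path's start, C9-C3 measuring 1.34 Å at the transition state and C9-C3 measuring 1.48 Å in the path's last minimum.

Now for the energies. The origin of energies and structures is a neural network potential named OrbMol v2. For everything below, barriers count from the minimum at the start of the path, in gas-phase electronic energy. How high is the climb? The computation finds a barrier of 2.5 kcal/mol. And where does the step finish? Its balance is a -33.9 kcal/mol reaction energy from start to end of the path. One initial conformer stands behind the barrier. The potential was trained to match ωB97M-V/def2-TZVPD.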